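In `COC(=O)CC[CH2:5][c:4]1[n:6][o:8][c:3](=O)[o:9]1` a five-membered ring holds C3, O8, N6, C4 and O9. The methylene carbon C5 sits on ring carbon C4, and the chain behind it ends in a methyl ester group. C4 has N6 and O9 as its ring neighbours, while C3 stands between O8 and O9 and carries a carbonyl oxygen. The whole step, as drawn, is `COC(=O)CC[CH2:5][c:4]1[n:6][o:8][c:3](=O)[o:9]1>>COC(=O)CC[CH2:5][N:6]=[C:4]=[O:9].O=[C:3]=[O:8]`. As drawn, from left to right, this step is a loss of carbon dioxide from a dioxazolone to an isocyanate (the Lossen type).

Comparing the two sides, C5-N6 forms, and C5-C4, N6-O8 and C3-O9 break. The ring therefore opens at N6-O8 and C3-O9, and the methylene carbon ends up on nitrogen. C3 keeps O8 and its carbonyl oxygen and leaves as carbon dioxide, and O8-C3 rises to a double bond. C4 keeps N6 and O9, and C4-O9 rises to a double bond. The ester group at the other end of the chain carries none of the bonds on this list.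

The saddle point and the minima on both sides were optimised at B3LYP-D3(BJ)/def2-SVP, and every other level here is a single point on those same geometries. How high is this saddle point, how much energy does the step release, and how far do these numbers differ from level to level?

Unless something else is named, an energy here is an electronic energy at B3LYP-D3(BJ)/def2-SVP in the gas phase, and a barrier is counted from the reactant at its lowest located minimum. For the climb to the saddle point, the calculation gives a 40.2 kcal/mol barrier in electronic energy above the reactant at its lowest located minimum at B3LYP-D3(BJ)/def2-SVP in the gas phase. The step as a whole carries a -37.1 kcal/mol reaction energy in electronic energy between the separate, relaxed molecules of the two sides at B3LYP-D3(BJ)/def2-SVP in the gas phase.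

What does a change of basis set make of these two numbers? Two further levels keep the functional of the optimisation and pair it with another basis set. The first of them yields a 39.9 kcal/mol barrier in electronic energy above the reactant at its lowest located minimum at B3LYP-D3(BJ)/6-31G(d)//B3LYP-D3(BJ)/def2-SVP in the gas phase. For the step as a whole it has a -32.6 kcal/mol reaction energy in electronic energy between the separate, relaxed molecules of the two sides at B3LYP-D3(BJ)/6-31G(d)//B3LYP-D3(BJ)/def2-SVP in the gas phase. Set against B3LYP-D3(BJ)/def2-SVP, B3LYP-D3(BJ)/6-31G(d)//B3LYP-D3(BJ)/def2-SVP moves the barrier, counted from the reactant at its lowest located minimum, by 0.3 kcal/mol, which counts as about the same, both in electronic energy in the gas phase.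

The second of them brings a 36.6 kcal/mol barrier in electronic energy above the reactant at its lowest located minimum at B3LYP-D3(BJ)/def2-TZVP//B3LYP-D3(BJ)/def2-SVP in the gas phase. The step as a whole now carries a -41.6 kcal/mol reaction energy in electronic energy between the separate, relaxed molecules of the two sides at B3LYP-D3(BJ)/def2-TZVP//B3LYP-D3(BJ)/def2-SVP in the gas phase. Set against B3LYP-D3(BJ)/def2-SVP, B3LYP-D3(BJ)/def2-TZVP//B3LYP-D3(BJ)/def2-SVP lowers the barrier, counted from the reactant at its lowest located minimum, by 3.5 kcal/mol, both in electronic energy in the gas phase.

And what do levels with another functional give for the same saddle point? Two remain: one shares its basis set with the level just named, the other with the level of the optimisation. The first of this pair yields a 47.8 kcal/mol barrier in electronic energy above the reactant at its lowest located minimum at M06-2X/def2-TZVP//B3LYP-D3(BJ)/def2-SVP in the gas phase. Its value for the step as a whole is a -35.5 kcal/mol reaction energy in electronic energy between the separate, relaxed molecules of the two sides at M06-2X/def2-TZVP//B3LYP-D3(BJ)/def2-SVP in the gas phase. Set against B3LYP-D3(BJ)/def2-SVP, M06-2X/def2-TZVP//B3LYP-D3(BJ)/def2-SVP raises the barrier, counted from the reactant at its lowest located minimum, by 7.6 kcal/mol, both in electronic energy in the gas phase.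

The second of this pair brings a 48.0 kcal/mol barrier in electronic energy above the reactant at its lowest located minimum at PBE0-D3(BJ)/def2-SVP//B3LYP-D3(BJ)/def2-SVP in the gas phase. For the step as a whole it has a -31.3 kcal/mol reaction energy in electronic energy between the separate, relaxed molecules of the two sides at PBE0-D3(BJ)/def2-SVP//B3LYP-D3(BJ)/def2-SVP in the gas phase. Set against B3LYP-D3(BJ)/def2-SVP, PBE0-D3(BJ)/def2-SVP//B3LYP-D3(BJ)/def2-SVP raises the barrier, counted from the reactant at its lowest located minimum, by 7.8 kcal/mol, both in electronic energy in the gas phase.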